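`C[C@H:8]1N[C@H:1]1C#N`

Student: How much does the barrier for this loss of dihydrogen move when I change the level of theory?

Tutor: Start with the ring of atoms in which the bonds change. At the saddle point the reacting atoms C8, H8, H1 and C1 form a ring of four. To see where that ring comes from, read the reactant `C[C@H:8]1N[C@H:1]1C#N`. It is a three-membered ring made of C8, C1 and a nitrogen. C8 bears a methyl group and the hydrogen H8. C1 bears the cyano group and the hydrogen H1. The two carbons are direct neighbours, and each holds one of the two hydrogens that leave.

Now read the whole step: `C[C@H:8]1N[C@H:1]1C#N>>C[C:8]1=[C:1](C#N)N1.[H][H]`. The C8-H8 bond breaks and the C1-H1 bond breaks. The H8-H1 bond forms, which gives dihydrogen as a separate molecule. C8-C1 rises to a double bond, and the three-membered ring with its nitrogen, its methyl group and its cyano group stays in place around it. Two bonds are given up and two are made, all within those four atoms.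

Before any energy, the convention: the level is B3LYP-D3(BJ)/def2-SVP in the gas phase and the energies are given in electronic energy, unless something else is named; a barrier is counted from the minimum at the reactant end of the path. The saddle point and the minima on both sides were optimised at that level, and every other level is a single point on those structures.

That leaves the questions open. What does the dispersion term do to the climb? What does the change to the other level with its own basis set do? How high is the barrier at each level?

Take the shifts to begin with. For the dispersion term, at B3LYP-D3(BJ)/def2-SVP, in electronic energy, the D3(BJ) dispersion term moves the barrier, counted from the minimum at the reactant end of the path, by 0.8 kcal/mol, which counts as about the same. For the next level, the calculation finds that in electronic energy in the gas phase, the change from B3LYP-D3(BJ)/def2-SVP to ωB97M-V/def2-TZVP//B3LYP-D3(BJ)/def2-SVP raises the barrier, counted from the minimum at the reactant end of the path, by 6.2 kcal/mol.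

Then come the barriers themselves, one beside the other: keeping the structures of the saddle point and of the minima on both sides as B3LYP-D3(BJ)/def2-SVP gave them, the barrier in electronic energy above the minimum at the reactant end of the path in the gas phase is 114.4 kcal/mol at B3LYP-D3(BJ)/def2-SVP, 115.2 kcal/mol at B3LYP/def2-SVP and 120.6 kcal/mol at ωB97M-V/def2-TZVP.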